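I look at the drawing: `O[NH:4][CH:9]1C[CH:3]1O.[CH2:8]=[CH2:7]>>O/[N:4]=[CH:9]\C[CH:3](O)[CH2:7][CH3:8]`. The left molecule is a three-membered carbon ring. C9 carries N4. N4 carries H4 and a hydroxyl group. C3 carries a hydroxyl group. The third ring atom is a methylene. The partner is ethylene, with C7 and C8 as its two ends.

I list the changes. C8-H4 and C3-C7 form. N4-H4 and C3-C9 break. C9-N4 rises to a double bond. C7-C8 drops to a single bond. The ring opens, so the chain on the right runs from C9 through the methylene to C3. At the transition state the reacting atoms form a ring of six atoms: H4, N4, C9, C3, C7 and C8.

The forecaster reasoned that C3-C9 would stand in for the carbon-carbon pi bond of an ene reaction. The forecaster thought that opening the ring would pull the barrier down. The forecaster thought that forming the carbon-nitrogen double bond would pull the same way. It argued that ethylene would be a poor partner with no polarizing group. The forecaster judged that moving H4 onto the bare C8 would be costly. The hydroxyl on C3 and the nitrogen on C9 should both help the ring open. C3-C7 should change first, and C8-H4 should change only then. The transition state should lie midway along the bond changes. The path should run in two stages around one saddle point.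

I turn to the calculation. What follows is electronic energy at B3LYP-D3(BJ)/def2-SVP in the gas phase wherever nothing else is named, with each barrier counted from the complex of the two partners. Bond orders are Wiberg bond orders in the IAO basis and charges are IAO charges.

Where does the transition state lie? The transition state comes at 46% of the stretch of the path in which the bonds change. The blind forecast that the transition state would be central holds: judged by how far the bond changes have come, the transition state is central.

I check the four bonds at that point, C8-H4, C3-C7, N4-H4 and C3-C9. 46% into the stretch of the path in which the bonds change, the electronic energy at B3LYP-D3(BJ)/def2-SVP in the gas phase stands at 42.4 kcal/mol above the complex of the two partners; C8-H4 is 1.45 Å long (bond order 0.36), C3-C7 is 2.36 Å long (0.37), N4-H4 is 1.23 Å long (0.53), C3-C9 is 2.04 Å long (0.39). How do C3-C9 and N4-H4 stand against each other there? C3-C9 is further along than N4-H4 at the transition state. And C3-C9 against C3-C7? At the transition state, C3-C7 is less advanced than C3-C9.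

Now the height of that point. The calculation gives a barrier in electronic energy above the complex of the two partners at B3LYP-D3(BJ)/def2-SVP in the gas phase that comes to 42.4 kcal/mol. The same saddle point carries a barrier in electronic energy above the complex of the two partners at ωB97M-V/def2-TZVP//B3LYP-D3(BJ)/def2-SVP in the gas phase that comes to 52.8 kcal/mol. The blind forecast of 36.0 kcal/mol for the barrier in electronic energy above the complex of the two partners at B3LYP-D3(BJ)/def2-SVP in the gas phase came out 6.4 kcal/mol too low.

Do C3-C7 and C8-H4 change one after the other? C3-C7 reaches half of its change at 51% of the stretch of the path in which the bonds change. C8-H4 reaches half of its change at 49% of that stretch. The blind forecast that C3-C7 would change before C8-H4 along the path stays open: the calculation does not settle it.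

Next, the shape of the path. The forecast that the path would run in two stages does not hold: the path has a single stage.

I stay with the same four bonds and go to the far edge of the stretch. 100% into the stretch of the path in which the bonds change, the electronic energy at B3LYP-D3(BJ)/def2-SVP in the gas phase stands at 9.8 kcal/mol below the complex of the two partners; C8-H4 is 1.09 Å long (bond order 0.91), C3-C7 is 1.84 Å long (0.91), N4-H4 is 1.93 Å long (0.04), C3-C9 is 2.32 Å long (0.03). The point at 100% of that stretch is not the path's end: its energy stands 38.5 kcal/mol above the minimum at the product end of the path. The whole step comes with a -48.3 kcal/mol reaction energy in electronic energy between the minima at the two ends of the path at B3LYP-D3(BJ)/def2-SVP in the gas phase.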